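`CC[CH:8]=[N+:5]=[N-:4].CCN(C)[C:9]#[N:6]`

The bonds that have to be made are C8-C9 and N4-N6, as the labelled reaction lays out: `CC[CH:8]=[N+:5]=[N-:4].CCN(C)[C:9]#[N:6]>>CCN(C)[C:9]1=[N:6][N:4]=[N:5][C@@H:8]1CC`. Neither partner has to give up a connection between atoms outright. C8-N5 drops to a single bond, and C9-N6 goes from a triple bond to a double bond. C8 carries an ethyl group and one hydrogen; C9 carries a nitrogen with an ethyl and a methyl group. Each new bond joins one end of the chain C8, N5, N4 to one end of the unit C9, N6. In the drawn product this closes a five-membered ring of C8, C9, N6, N4 and N5, and no formal charges remain. As drawn, from left to right, this step is a 1,3-dipolar cycloaddition of a diazo compound to a nitrile. At the saddle point the reacting atoms form a ring of five atoms. This saddle point and the minima on both sides were optimised at B3LYP-D3(BJ)/def2-SVP. How high does the saddle point stand above the separated molecules? How far does that number differ from level to level, with the structures kept as optimised? What reaction energy goes with each level?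

In what follows, energies are given in electronic energy at B3LYP-D3(BJ)/def2-SVP in the gas phase, unless something else is named, and a barrier is counted from the separated molecules. The calculation places the saddle point at a barrier of 15.8 kcal/mol in electronic energy above the separated molecules at B3LYP-D3(BJ)/def2-SVP in the gas phase. Single points on the optimised structures then supply the other levels, one after another. The first of them returns a barrier of 18.5 kcal/mol in electronic energy above the separated molecules at B3LYP-D3(BJ)/def2-TZVP//B3LYP-D3(BJ)/def2-SVP in the gas phase. The second returns a barrier of 17.0 kcal/mol in electronic energy above the separated molecules at PBE0-D3(BJ)/def2-TZVP//B3LYP-D3(BJ)/def2-SVP in the gas phase. Third in the series stands a barrier of 20.9 kcal/mol in electronic energy above the separated molecules at ωB97X-D/def2-TZVP//B3LYP-D3(BJ)/def2-SVP in the gas phase. The series closes with a barrier of 18.6 kcal/mol in electronic energy above the separated molecules at M06-2X/6-311+G(d,p)//B3LYP-D3(BJ)/def2-SVP in the gas phase.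

Now the reaction energies, taken in the same order of levels. The optimised structures themselves yield a reaction energy of -26.8 kcal/mol in electronic energy between the separate, relaxed molecules of the two sides at B3LYP-D3(BJ)/def2-SVP in the gas phase. The first single point returns a reaction energy of -21.6 kcal/mol in electronic energy between the separate, relaxed molecules of the two sides at B3LYP-D3(BJ)/def2-TZVP//B3LYP-D3(BJ)/def2-SVP in the gas phase. The second returns a reaction energy of -32.4 kcal/mol in electronic energy between the separate, relaxed molecules of the two sides at PBE0-D3(BJ)/def2-TZVP//B3LYP-D3(BJ)/def2-SVP in the gas phase. Third stands a reaction energy of -28.3 kcal/mol in electronic energy between the separate, relaxed molecules of the two sides at ωB97X-D/def2-TZVP//B3LYP-D3(BJ)/def2-SVP in the gas phase. The series closes with a reaction energy of -26.4 kcal/mol in electronic energy between the separate, relaxed molecules of the two sides at M06-2X/6-311+G(d,p)//B3LYP-D3(BJ)/def2-SVP in the gas phase.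

What remains is the barrier set against the level of the geometry, again in the same order. For the first single point, going from B3LYP-D3(BJ)/def2-SVP to B3LYP-D3(BJ)/def2-TZVP//B3LYP-D3(BJ)/def2-SVP, in electronic energy in the gas phase, raises the barrier, counted from the separated molecules, by 2.7 kcal/mol. For the second, going from B3LYP-D3(BJ)/def2-SVP to PBE0-D3(BJ)/def2-TZVP//B3LYP-D3(BJ)/def2-SVP, in electronic energy in the gas phase, raises the barrier, counted from the separated molecules, by 1.2 kcal/mol. For the third, going from B3LYP-D3(BJ)/def2-SVP to ωB97X-D/def2-TZVP//B3LYP-D3(BJ)/def2-SVP, in electronic energy in the gas phase, raises the barrier, counted from the separated molecules, by 5.1 kcal/mol. For the last, going from B3LYP-D3(BJ)/def2-SVP to M06-2X/6-311+G(d,p)//B3LYP-D3(BJ)/def2-SVP, in electronic energy in the gas phase, raises the barrier, counted from the separated molecules, by 2.8 kcal/mol.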